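What happens, bond by bond, when these two ketenes meet, and how high is the climb?

Let us begin with what the drawings tell us. One partner is `CC[CH:9]=[C:2]=O`. Its terminal carbon C9 carries an ethyl group and one hydrogen, and a double bond ties C9 to C2, the central carbon of that ketene, which carries the oxygen. The other partner is `FC(F)(F)C=[C:6]=[O:5]`. Here C6 is the central carbon, doubly bonded to O5 on one side and to a carbon bearing the trifluoromethyl group on the other. So the ethyl group sits directly on a reacting atom, while the trifluoromethyl group sits on the carbon next to C6.

Now look at the product as drawn. It holds a four-membered ring with one oxygen in it. Two bonds close that ring: C9-C6 forms and C2-O5 forms. Notice how the ends are paired: the terminal carbon of one ketene goes to the central carbon of the other, and the oxygen of the second ketene goes to the central carbon of the first. C9-C2 drops to a single bond, and C6-O5 drops to a single bond. The oxygen on C2 stays outside the ring as a carbonyl oxygen, and the carbon bearing the trifluoromethyl group stays doubly bonded to C6, also outside the ring.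

As drawn, from left to right, this step is a [2+2] cycloaddition of two ketenes to a 4-alkylidene beta-lactone (the diketene type).

Next, consider what one would expect from these structures alone. The forecaster reasoned that C9 would be the nucleophilic end because the ethyl group would raise its electron density. It also expected C6 to be strongly electrophilic because the trifluoromethyl group should pull density out of the cumulene. The first event should be C9 reaching for C6. The forecaster pictured negative charge on O5 and positive charge on C2 once that bond stood. O5 should then swing onto C2 to close the ring. The forecaster thought the two bonds would form at very different rates. One would expect the path to run through a bond-forming stage and then a ring-closing stage. The forecaster judged that the transition state should lie centrally along the reaction. The forecaster argued that the matched polarity of the two ketenes should ease the climb, and that the alignment they need should oppose it. From this balance it guessed a figure for the barrier.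

Now we can walk along the path, from the reactant end to the product end. What follows is electronic energy at B3LYP-D3(BJ)/def2-SVP in the gas phase wherever nothing else is named, with each barrier counted from the complex of the two partners. By bond order is meant the Wiberg bond order in the IAO basis.

The distances to watch are C9-C6 and C2-O5, each with its bond order beside it. At 24% of the stretch of the path in which the bonds change the electronic energy at B3LYP-D3(BJ)/def2-SVP in the gas phase is 12.2 kcal/mol above the complex of the two partners, with C9-C6 at 2.13 Å (bond order 0.26), C2-O5 at 2.67 Å (0.04).

Where along this stretch is the top of the climb? The transition state comes at 47% of the stretch of the path in which the bonds change.

And how high is that top? The calculation gives a barrier in electronic energy above the complex of the two partners at B3LYP-D3(BJ)/def2-SVP in the gas phase that comes to 17.6 kcal/mol. Beside it stands a barrier in electronic energy above the complex of the two partners at ωB97M-V/def2-TZVP//B3LYP-D3(BJ)/def2-SVP in the gas phase that comes to 16.5 kcal/mol. On the height of the climb, the blind forecast of 14.0 kcal/mol for the barrier in electronic energy above the complex of the two partners at B3LYP-D3(BJ)/def2-SVP in the gas phase came out 3.6 kcal/mol too low. The place of the saddle point comes next: the blind forecast that the transition state would be central does not hold: judged by how far the bond changes have come, the transition state is early.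

Do the two new bonds change together or one after the other? Take each bond in turn. C9-C6 reaches half of its change at 39% of the stretch of the path in which the bonds change. C2-O5 reaches half of its change at 72% of that stretch. The blind forecast that C9-C6 would change before C2-O5 along the path holds: along the path C2-O5 lags behind C9-C6. For the shape of the whole path, the forecast that the path would run in two stages does not hold: along the path the bonds change in one stage.

Now look past the top of the climb, at the same two distances once more. At 74% of the stretch of the path in which the bonds change the electronic energy at B3LYP-D3(BJ)/def2-SVP in the gas phase is 5.6 kcal/mol above the complex of the two partners, with C9-C6 at 1.54 Å (bond order 0.91), C2-O5 at 1.90 Å (0.51). The point at 74% of that stretch is not the path's end: its energy stands 31.1 kcal/mol above the minimum at the product end of the path. The whole path carries a reaction energy of -25.5 kcal/mol in electronic energy between the minima at the two ends of the path at B3LYP-D3(BJ)/def2-SVP in the gas phase.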